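Read the groups off the structures before anything else: `[H]/N=C/[N:9](C)[O:8][CH2:4]C>>[H]/N=C/[N+:9](C)([O-:8])[CH2:4]C`. A carbon-nitrogen bond forms and a carbon-oxygen bond breaks: this pattern the step shares with the other members of its class, steps that start from one molecule, all from two public data sets, all recomputed alike. In the steps of one class the same bonds change and the same ones share an atom; the members have at most 10 non-hydrogen atoms.

What do you see in the reactant? An open chain, in which oxygen O8 is bonded to nitrogen N9 and to carbon C4. C4 is a methylene carbon that carries a methyl group, and together these two carbons make up an ethyl group on O8. What does N9 carry besides O8? Two groups: a methyl group, and a carbon with one hydrogen of its own, joined by a double bond to a nitrogen that bears a hydrogen. N9 has three bonds, O8 has two, and neither atom has a formal charge. Which atom takes part in both bond changes? C4, the atom that the two bonds share. C4-O8 breaks and C4-N9 forms, so the ethyl group passes from the oxygen to the neighbouring nitrogen. What is new in the product? The new bond puts the ethyl group on N9, which now bears a formal positive charge. O8 now has a single bond, to N9, and a formal negative charge.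

The geometries come from B3LYP-D3(BJ)/def2-SVP; the barriers, electronic energies in the gas phase, count from the minimum at the reactant end of the path. The barrier of this step: 78.6 kcal/mol at M06-2X/def2-TZVP; 75.9 kcal/mol at ωB97M-V/def2-TZVP; the move, -2.7 kcal/mol. Its class, 120 steps computed alike, has a median of -2.3 kcal/mol for that change, with eight of ten from -3.1 kcal/mol to -0.2 kcal/mol: this step lies inside that span. For a next step computed alike expect the barrier at ωB97M-V/def2-TZVP within 2.1 kcal/mol of its barrier at M06-2X/def2-TZVP plus the class's median: eight of ten or more of the counted steps lay inside. Left as it stands, this step's 78.6 kcal/mol at M06-2X/def2-TZVP lies 2.7 kcal/mol from its barrier at ωB97M-V/def2-TZVP; the class's median added gives a sum of 76.3 kcal/mol, 0.4 kcal/mol away: within the allowance. This step is one of the 120 steps counted.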